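Study notes on an acyl shift, for my own later use. The forecaster saw the structures, the bonds that change, the level and the medium, and it had no number from the calculation. The step as drawn is `CC/[N:7]=[C:9](\C)[O:3][C:1](=O)c1ccccc1Cl>>CC[N:7]([C:9](C)=[O:3])[C:1](=O)c1ccccc1Cl`.

The step drawn here, read from left to right, is a Mumm rearrangement.

Reading the left side: C1 is the carbonyl carbon of a benzoyl group with a chlorine ortho on the ring, and C1 is bonded to O3. O3 is bonded to C9, which carries a methyl group and a double bond to N7. N7 carries an ethyl group. On the right, N7 carries the ethyl group, C9 and C1, and C9 has a double bond to O3. So N7-C1 forms and O3-C1 breaks. In the same step C9-O3 rises to a double bond and C9-N7 drops to a single bond.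

The forecaster pictured N7 swinging onto C1 as O3-C1 let go, in one concerted move through a ring holding N7, C9, O3 and C1. It expected that passing through this ring would cost energy. The forecaster reasoned that the nitrogen lone pair would attack along a poor angle and that conjugation around C9 would be disrupted. The forecaster judged that the ortho chlorine would help a little at C1 and that its bulk and a loss of coplanarity would cost some of that help back. The forecaster reasoned that the more stable product arrangement would pull the transition state somewhat toward the reactant side. It argued that the ring would still keep both partial bonds comparable in length. The forecaster concluded that the transition state would be central. N7-C1 should still be stretched beyond a normal amide bond, and O3-C1 should be stretched from its ordinary ester length.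

Now the calculation. The saddle point carries a single imaginary frequency of 344i cm-1. On the oxygen side, the path has O3-C1 at 1.39 Å at the reactant end of the path and O3-C1 at 1.72 Å at the transition state.

The forecast of 1.80 Å for O3-C1 came out 0.08 Å too long, which counts as a hit.

Turning to nitrogen, the optimised structures have N7-C1 at 1.40 Å at the product end of the path and N7-C1 at 1.86 Å at the transition state.

The forecast of 1.85 Å for N7-C1 came out 0.01 Å too short, which counts as a hit.

Next question: how far has each bond come at the saddle point? Charges are IAO charges and bond orders are Wiberg bond orders in the IAO basis, at B3LYP-D3(BJ)/def2-SVP. For the two bonds drawn as forming and breaking, the calculation has N7-C1 with a bond order of 0.44 at the transition state and O3-C1 with a bond order of 0.52. Around the central carbon stand C9-O3 with a bond order of 1.26 and C9-N7 with a bond order of 1.58. In terms of progress, N7-C1 stands at 40% of its change in bond order, and O3-C1 stands at 46% of its change in bond order. The two forming and breaking bonds have made 43% of their change in bond order on average.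

The blind forecast that the transition state would be central holds: the saddle point is central.

Worth writing down the charges as well, each atom beside its own starting value. The oxygen has O3 with a charge of -0.35 e at the reactant end of the path and O3 with a charge of -0.44 e at the transition state. The nitrogen has N7 with a charge of -0.33 e at the reactant end of the path and N7 with a charge of -0.26 e at the transition state. The migrating carbon has C1 with a charge of 0.53 e at the reactant end of the path and C1 with a charge of 0.49 e at the transition state.

That leaves the energies. Here the level is PBE0-D3(BJ)/def2-TZVP//B3LYP-D3(BJ)/def2-SVP in the gas phase, energies are told in electronic energy and a barrier is measured from the reactant at its lowest located minimum, save where something else is named. The balance of the whole step is a -18.4 kcal/mol reaction energy at PBE0-D3(BJ)/def2-TZVP//B3LYP-D3(BJ)/def2-SVP in the gas phase, in electronic energy, between the reactant and the product, each at its lowest located minimum. The climb to the saddle point comes out as a barrier of 16.1 kcal/mol at PBE0-D3(BJ)/def2-TZVP//B3LYP-D3(BJ)/def2-SVP in the gas phase, in electronic energy, above the reactant at its lowest located minimum.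

The blind forecast of 30.0 kcal/mol for the barrier in electronic energy above the reactant at its lowest located minimum at PBE0-D3(BJ)/def2-TZVP//B3LYP-D3(BJ)/def2-SVP in the gas phase came out 13.9 kcal/mol too high.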